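In `C[C:4]1=[CH:9][C:1](=O)[C@H:8]1Oc1ccccc1>>C/[C:4]([CH:9]=[C:1]=O)=[CH:8]\Oc1ccccc1`, C1-C8 is the one bond that has to break, and every other change lies between atoms already bonded.

The step drawn here, read from left to right, is an electrocyclic ring opening of a cyclobutenone to a vinylketene.

What does the reactant carry? Its four-membered ring runs through C1, C9, C4 and C8. C1 bears the carbonyl oxygen, C9 bears one hydrogen and a double bond to C4, and C4 bears a methyl group. C8 bears a hydrogen and a phenoxy group, and it is the stereocentre of the drawing.

What happens to the remaining ring bonds? C1-C9 rises to a double bond, which leaves C1 bonded to C9 and the oxygen alone. C9-C4 drops to a single bond. C4-C8 rises to a double bond.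

What does the product look like? It is an open chain with the ketene end at C1, joined through C9 to C4. Across the double bond between C4 and C8, the drawing places the phenoxy group cis to the methyl group.

Barriers are told in electronic energy, at B3LYP-D3(BJ)/def2-SVP; the geometries are those optimised in the gas phase, and a solvent model enters by single-point energies on them; the zero of every barrier is the reactant at its lowest located minimum. This step's barrier is 22.5 kcal/mol in the gas phase and 24.2 kcal/mol in a conductor-like polarizable continuum model of acetonitrile, a shift of +1.7 kcal/mol with the change of medium. In the class as counted, 919 steps, a median shift of +1.4 kcal/mol is found, and a span of +0.4 kcal/mol to +2.1 kcal/mol for eight of ten; this step is one of the counted; it lies within that span. If a further step of this class is in question, add 1.4 kcal/mol to its barrier in the gas phase to estimate the one in the conductor-like model of acetonitrile; the margin that goes with the estimate is 1.0 kcal/mol, the span's greatest distance from the median; the margin takes up the spread of the shift: how near a continuum model comes to a real solvent is another matter; the margin of this class is larger than half of its median shift (1.0 kcal/mol against 1.4 kcal/mol): in eight of ten counted steps the barrier shifts the same way, by +0.4 kcal/mol at one end and +2.1 kcal/mol at the other. On the present step 22.5 kcal/mol plus 1.4 kcal/mol comes out at 23.9 kcal/mol; the calculation in the conductor-like model of acetonitrile gives 24.2 kcal/mol, so that 0.3 kcal/mol lies between the two, inside the margin; without the 1.4 kcal/mol of the rule the gap is 1.7 kcal/mol.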